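Look at what is drawn before you think about energy. The first molecule is `C=C/[CH:7]=[N+:4](/C)[CH2-:8]`: a vinyl group sits on C7, a methyl group sits on N4 next to it, and C8, on the other side of N4, carries only hydrogens. The second molecule is `FC(F)(F)[CH:5]=[CH2:1]`: a trifluoromethyl group sits on C5, and C1 is a bare methylene end. So each molecule brings one substituted carbon and one bare carbon.

What has to happen? C7 and C8 must each bond to a carbon of the alkene, and a five-membered ring closes through N4. Take one case as drawn: `C=C/[CH:7]=[N+:4](/C)[CH2-:8].FC(F)(F)[CH:5]=[CH2:1]>>C=C[C@@H:7]1[N:4](C)[CH2:8][CH2:1][C@@H:5]1C(F)(F)F`. Here C7-C5 forms and C8-C1 forms, the two substituted carbons end up bonded, and the product is `C=C[C@H:7]1[C@@H:5](C(F)(F)F)[CH2:1][CH2:8][N:4]1C`. In the other pairing C7-C1 forms and C8-C5 forms, which leaves the substituted carbons apart, as in `C=C[C@H]1C[C@@H](C(F)(F)F)CN1C`. Each pairing comes as exo and as endo, and those two products are the exo forms. The endo forms are `C=C[C@H]1[C@H](C(F)(F)F)CCN1C` and `C=C[C@@H]1C[C@@H](C(F)(F)F)CN1C`. That gives you four paths from one pair of molecules.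

Which of them should you bet on? The forecaster reasoned that C8 would be the more nucleophilic end of the first molecule, since the vinyl group on C7 would spread density into the side chain. It reasoned that the trifluoromethyl group would pull density from the double bond and that C1 would be the carbon most eager to accept electrons. The forecaster expected that C8 would reach for C1 well ahead of the contact between C7 and C5, and it reasoned that both bonded paths would lie below both apart paths. The forecaster argued that the trifluoromethyl group would have no pi system to offer, and it expected the endo form merely to bring that group close to the methyl group on N4. It expected that exo would lie below endo in each pairing.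

For the energies that come now, unless something else is named, barriers are counted from the separated molecules and given in electronic energy, in the gas phase, at ωB97M-V/def2-TZVP//B3LYP-D3(BJ)/def2-SVP. As to the four paths, the blind forecast that the barriers would rise in the order the exo substituted carbons bonded path, the endo substituted carbons bonded path, the exo substituted carbons apart path and the endo substituted carbons apart path does not hold: in rising order of the barrier in electronic energy above the separated molecules at ωB97M-V/def2-TZVP//B3LYP-D3(BJ)/def2-SVP in the gas phase: the endo substituted carbons apart path, -4.3 kcal/mol, and the exo substituted carbons apart path, -4.3 kcal/mol, and the endo substituted carbons bonded path, -4.1 kcal/mol, about the same; the exo substituted carbons bonded path, -2.0 kcal/mol.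

Now you can walk to each saddle point. For what comes next, by bond order is meant the Wiberg bond order in the IAO basis, at B3LYP-D3(BJ)/def2-SVP. How long are the two new bonds there, and how far have they come?

Start with the exo substituted carbons bonded path, where C8-C1 at the transition state of the exo substituted carbons bonded path, 2.36 Å, is shorter than C7-C5, 2.74 Å. C7-C5 has made 14% of its change in bond order at the transition state of the exo substituted carbons bonded path, and C8-C1 has made 24% of its change in bond order. Its endo counterpart makes the same two bonds, and there C8-C1 at the transition state of the endo substituted carbons bonded path, 2.35 Å, is shorter than C7-C5, 2.63 Å. C7-C5 has made 15% of its change in bond order at the transition state of the endo substituted carbons bonded path, and C8-C1 has made 25% of its change in bond order.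

Turn to the other pairing. On the exo path of this pairing, C8-C5 at the transition state of the exo substituted carbons apart path, 2.45 Å, is shorter than C7-C1, 2.51 Å. C7-C1 has made 18% of its change in bond order at the transition state of the exo substituted carbons apart path, and C8-C5 has made 20% of its change in bond order. C8-C5 and C7-C1 are about equally far along at the transition state of the exo substituted carbons apart path. On the endo path of this pairing, C8-C5 at the transition state of the endo substituted carbons apart path, 2.43 Å, is shorter than C7-C1, 2.48 Å. C7-C1 has made 21% of its change in bond order at the transition state of the endo substituted carbons apart path, and C8-C5 has made 22% of its change in bond order. At the transition state of the endo substituted carbons apart path, C8-C5 and C7-C1 are about equally far along.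

Where on the reaction coordinate do these saddle points stand? The transition state is early in all four paths.

Now set the paths side by side. Over all four you have a range of 2.3 kcal/mol between the lowest and the highest value of the barrier in electronic energy above the separated molecules at ωB97M-V/def2-TZVP//B3LYP-D3(BJ)/def2-SVP in the gas phase in the series. Take the two apart paths: the barrier in electronic energy above the separated molecules at ωB97M-V/def2-TZVP//B3LYP-D3(BJ)/def2-SVP in the gas phase of the endo substituted carbons apart path and that of the exo substituted carbons apart path lie 0.0 kcal/mol apart, which counts as about the same. The exo substituted carbons apart path and the endo substituted carbons apart path lie too close to name a winner. Next to the exo apart path stands the endo bonded one: the barrier in electronic energy above the separated molecules at ωB97M-V/def2-TZVP//B3LYP-D3(BJ)/def2-SVP in the gas phase of the endo substituted carbons bonded path and that of the exo substituted carbons apart path lie 0.2 kcal/mol apart, which counts as about the same. For the remaining pair, the barrier in electronic energy above the separated molecules at ωB97M-V/def2-TZVP//B3LYP-D3(BJ)/def2-SVP in the gas phase of the exo substituted carbons bonded path lies 2.3 kcal/mol above that of the exo substituted carbons apart path.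

And the products, set against the separated starting molecules? In rising order of the reaction energy in electronic energy between the separate, relaxed molecules of the two sides at ωB97M-V/def2-TZVP//B3LYP-D3(BJ)/def2-SVP in the gas phase: the endo substituted carbons apart path, -73.3 kcal/mol, and the exo substituted carbons apart path, -72.9 kcal/mol, and the endo substituted carbons bonded path, -72.5 kcal/mol, about the same; the exo substituted carbons bonded path, -70.5 kcal/mol.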